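3-chloropropyl member: `C[C:1](=[O:6])[O:3][CH2:9][CH2:2]CCl>>C[C:1]([OH:6])=[O:3].ClC[CH:2]=[CH2:9]`

3,3,3-trifluoropropyl member: `C[C:1](=[O:6])[O:3][CH2:9][CH2:2]C(F)(F)F>>C[C:1]([OH:6])=[O:3].FC(F)(F)[CH:2]=[CH2:9]`

The two reactions shown share their class: either one, taken from left to right as drawn, is an ester pyrolysis (syn elimination of an acid from a carboxylic or carbonic ester).

One change separates the two: on C2, the 3-chloropropyl member has a chloromethyl group where the 3,3,3-trifluoropropyl member has a trifluoromethyl group. Left-hand side, both members: one molecule, an acetate ester. C1 is the carbonyl carbon, double-bonded to O6 and single-bonded to O3; O3 carries the methylene carbon C9; C9 is bonded to C2, and C2 bears H2 and the varied group. Right-hand side, both members: two molecules, acetic acid and an alkene, with the varied group on the alkene. Bond changes, identical for both members: H2-O6 is the new bond; H2-C2 and C9-O3 are gone. C2-C9 rises to a double bond, O3-C1 rises to a double bond, and C1-O6 drops to a single bond. Note for later: the varied group sits directly on an atom whose bonds change, on both sides. On the left, C2 is the carbon holding H2; on the right, it is one end of the C2-C9 double bond. The chlorine or the fluorines stand on the group's own carbon, next to C2.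

Neither the kind of energy nor the level changes: each number is an electronic reaction energy at B3LYP-D3(BJ)/def2-SVP; a reaction energy is, for both members, the difference between the separate, relaxed molecules of the two sides, left-hand side subtracted from right-hand side; the structures of reactants and products were optimised once, in the gas phase, and both media use them; lower means more negative or less positive, and a lower member is named only where the two differ by more than 1.0 kcal/mol.

In the gas phase, 22.4 kcal/mol is computed as the reaction energy of the 3-chloropropyl member, 23.6 kcal/mol as that of the 3,3,3-trifluoropropyl member; the 3-chloropropyl member's reaction energy is the lower of the two, by 1.2 kcal/mol.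

The 3-chloropropyl member has a reaction energy of 19.4 kcal/mol in a conductor-like polarizable continuum model of acetonitrile, the 3,3,3-trifluoropropyl member one of 21.1 kcal/mol: the 3-chloropropyl member is lower in reaction energy by 1.7 kcal/mol.

The difference, the 3,3,3-trifluoropropyl member's reaction energy less the 3-chloropropyl member's, is itself a reaction energy: that of a formal exchange, the 3,3,3-trifluoropropyl member's reaction run forwards and the 3-chloropropyl member's run backwards.

Putting the conductor-like model of acetonitrile in place of the gas phase shifts the 3-chloropropyl member's reaction energy by -3.0 kcal/mol and the 3,3,3-trifluoropropyl member's by -2.5 kcal/mol; with its sign, the difference is +1.2 kcal/mol before and +1.7 kcal/mol after the change, 0.5 kcal/mol apart.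

For 156 pairs from 168 reactions of the class, 0.3 kcal/mol is the median size of a difference's change, 2.9 kcal/mol that of a reaction energy's shift; in eight pairs out of ten the change is 0.6 kcal/mol or less; ranking is possible in the gas phase for 87 pairs: in the conductor-like model of acetonitrile the ranking comes out the same in 75, opposite in none, too close to call in 12; this pair is part of that count.

On a further pair from this class, estimate the difference in the conductor-like model of acetonitrile by the one in the gas phase; eight times out of ten the two lie within 0.6 kcal/mol; of the 87 ranked pairs the ranking survives in 75; for a single reaction energy the median shift is 2.9 kcal/mol, two times the difference's 0.3 kcal/mol or more; whether the continuum model is right in itself, these counts do not say.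

Carried over unchanged, this pair's difference would be off by 0.5 kcal/mol, within the 0.6 kcal/mol allowed; the 3-chloropropyl member stays the lower member, in the gas phase and in the conductor-like model of acetonitrile.

How often such an estimate holds was counted on some computed cases of the class; for further cases it may hold less often.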